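The question is which bonds change in `C[N-:7][N+:5]#[C:9]c1ccc(F)cc1.Br[C:1]#[CH:8]>>C[n:7]1[n:5][c:9](-c2ccc(F)cc2)[cH:8][c:1]1Br` and how high the barrier of that step is.

Two bonds have to be made, C9-C8 and N7-C1, and none has to be broken outright; N5-N7, C9-N5 and C8-C1 each keep their two atoms joined and change in bond order. The reactant `C[N-:7][N+:5]#[C:9]c1ccc(F)cc1` is a nitrile imine, and it reads as a chain of three atoms: N7 carries the methyl group and a formal negative charge, N5 in the middle carries a formal positive charge, and C9 carries the para-fluorophenyl group and is drawn with a triple bond to N5. The reactant `[CH:8]#[C:1]Br` is an alkyne of two carbons: C1 carries the bromine, C8 carries the hydrogen, and C8-C1 is drawn as a triple bond.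

The two ends of the chain, N7 and C9, are the atoms that meet the two alkyne carbons. In the product `C[n:7]1[n:5][c:9](-c2ccc(F)cc2)[cH:8][c:1]1Br`, C9 is joined to C8 and N7 to C1, so the bromine stands on the ring carbon next to the methyl-bearing nitrogen, and the para-fluorophenyl group stands on the ring carbon next to N5. The product is a pyrazole, a ring of five atoms that runs N7, N5, C9, C8, C1 and back to N7. The formal charges of the chain are gone in the product. C9-N5 and C8-C1 are drawn there as ring bonds, and N5-N7 is a ring bond as well. All of this happens in one step with one saddle point. At that saddle point the reacting atoms form a ring of five atoms: N7, N5, C9, C8 and C1.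

Energies are electronic, at B3LYP-D3(BJ)/def2-SVP; the barrier is counted from the complex of the two partners; each number in a solvent rests on single points at the gas-phase geometries and is set against the gas phase; 0.5 kcal/mol or less counts as about the same. For this step the calculation gives a barrier of 7.1 kcal/mol in the gas phase. For acetonitrile, the conductor-like model raises the barrier by 0.3 kcal/mol; SMD raises it by 0.2 kcal/mol: both count as about the same as in the gas phase. For toluene, the conductor-like model raises the barrier by 0.2 kcal/mol; SMD raises it by 0.2 kcal/mol: both count as about the same as in the gas phase. Acetonitrile and toluene leave the barrier about where the other does, 0.1 kcal/mol apart, both in the conductor-like model. By charge is meant the IAO charge. The labelled atoms are the chain atoms N7, N5 and C9 and the alkyne carbons C1 and C8, and at them C9-C8 and N7-C1 form while N5-N7, C9-N5 and C8-C1 change in bond order. Signs aside, the labelled atoms bear 0.16 e less charge at the transition state than at the reactant end of the path. Take 100 steps computed alike whose labelled atoms bear over 0.10 e less charge, signs aside, at the transition state: acetonitrile in the conductor-like model lowers the barrier in 31 of them, leaves it about the same in 36 and raises it in 33; this step is among the 36 with about the same barrier; in SMD acetonitrile leaves this step's barrier about the same.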